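Notes on this step, starting from the drawing. On the furan side, `Cl[c:9]1o[cH:6][cH:8][cH:7]1`, C9 carries the chlorine and is bonded to the ring oxygen and to C7. C6, the other carbon next to that oxygen, carries a hydrogen and is bonded to C8. C7 and C8 each carry a hydrogen too. On the alkene side, `O=C[C:4](Br)=[CH2:3]`, C4 carries the bromine and the aldehyde group, and C3 is a methylene end.

The whole step as drawn: `Cl[c:9]1o[cH:6][cH:8][cH:7]1.O=C[C:4](Br)=[CH2:3]>>O=C[C@:4]1(Br)[C@:9]2(Cl)O[C@@H:6]([CH:8]=[CH:7]2)[CH2:3]1`

As drawn, from left to right, this step is a Diels-Alder reaction.

Two new carbon-carbon bonds form, C9-C4 and C6-C3. Each joins a furan carbon next to the ring oxygen to one end of the alkene: the chlorine-bearing C9 to C4, which holds the bromine and the aldehyde group, and the hydrogen-bearing C6 to the methylene end C3. No bond breaks. Inside the furan, C9-C7 drops to a single bond. C8-C6 drops to a single bond as well. Between them, C7-C8 rises to a double bond. On the other partner, C4-C3 drops to a single bond. This is the exo transition state, with the aldehyde group s-cis to the C4-C3 double bond, and at that saddle point the reacting atoms form a ring of six atoms.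

The product, `O=C[C@@:4]1(Br)[CH2:3][C@@H:6]2[CH:8]=[CH:7][C@@:9]1(Cl)O2`, has a new six-membered carbon ring, C9, C4, C3, C6, C8 and C7, with the old furan oxygen bridging C9 and C6. C9 now bears the chlorine, the oxygen, C7 and C4, while C4 bears the bromine, the aldehyde group, C9 and C3.

Barriers from the separated molecules, in electronic energy, in the gas phase, on geometries optimised at B3LYP-D3(BJ)/def2-SVP. +3.7 kcal/mol: by so much this step's barrier moves from B3LYP-D3(BJ)/def2-SVP, 10.9 kcal/mol, to B3LYP-D3(BJ)/def2-TZVP, 14.6 kcal/mol. In its class, 3,831 steps computed alike, the same change comes to +4.1 kcal/mol in the median and to between +3.3 kcal/mol and +5.1 kcal/mol in eight of ten: this step lies inside that span. Add the class's median to a barrier at B3LYP-D3(BJ)/def2-SVP: in eight of ten or more of these steps the sum lay within 1.0 kcal/mol of the barrier at B3LYP-D3(BJ)/def2-TZVP; on a next step of the class allow for as much. For this step too the sum came within the allowance: 15.0 kcal/mol, 0.4 kcal/mol from its barrier at B3LYP-D3(BJ)/def2-TZVP.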